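`O=[c:2]1[o:4][c:7](-c2ccc(-c3ccoc3)o2)[n:6][s:1]1`

I start with the structure as drawn. The ring has five atoms. C2 carries an exocyclic oxygen as a carbonyl group and sits between S1 and O4. C7 sits between O4 and N6. C7 also bears a furan ring, and that furan ring carries another furan ring. Now I write the step down: `O=[c:2]1[o:4][c:7](-c2ccc(-c3ccoc3)o2)[n:6][s:1]1>>O=[C:2]=[O:4].c1cc(-c2ccc([C:7]#[N+:6][S-:1])o2)co1`. The step drawn here, read from left to right, is a loss of carbon dioxide from a 1,3,4-oxathiazol-2-one to a nitrile sulfide. I read the changes off the drawing. C7-O4 breaks and S1-C2 breaks. C2-O4 rises to a double bond in the carbon dioxide, and C7-N6 rises to a triple bond in the nitrile sulfide.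

What might this cost? The forecaster reasoned that breaking two ring bonds would cost a lot, but that forming carbon dioxide would pay much of that back. The forecaster thought the nitrile sulfide would be a high-energy dipole, so it expected the electronic reaction energy to come out uphill. The forecaster reasoned that the furan ring on C7 would stabilize the forming dipole and would lower the barrier.

Now I need a number, and I fix the convention. Energies are given in electronic energy at ωB97M-V/def2-TZVP//B3LYP-D3(BJ)/def2-SVP in the gas phase, unless something else is named, and a barrier is counted from the reactant at its lowest located minimum. The calculation finds a barrier in electronic energy above the reactant at its lowest located minimum at ωB97M-V/def2-TZVP//B3LYP-D3(BJ)/def2-SVP in the gas phase that comes to 42.5 kcal/mol. On the height of this climb, the blind forecast of 33.0 kcal/mol for the barrier in electronic energy above the reactant at its lowest located minimum at ωB97M-V/def2-TZVP//B3LYP-D3(BJ)/def2-SVP in the gas phase came out 9.5 kcal/mol too low.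

I commit to that value and move through the kinds of energy, one at a time. Zero-point energy is the energy of vibration that a molecule keeps even in its lowest state. That term brings me to a barrier in electronic energy with zero-point energy above the reactant at its lowest located minimum at ωB97M-V/def2-TZVP//B3LYP-D3(BJ)/def2-SVP in the gas phase that comes to 40.3 kcal/mol. Enthalpy is my next stop, and I write down a barrier in enthalpy above the reactant at its lowest located minimum at ωB97M-V/def2-TZVP//B3LYP-D3(BJ)/def2-SVP in the gas phase that comes to 40.9 kcal/mol. Free energy comes next, with a barrier in free energy (harmonic, 1 atm) above the reactant at its lowest located minimum at ωB97M-V/def2-TZVP//B3LYP-D3(BJ)/def2-SVP in the gas phase that comes to 38.6 kcal/mol. I switch the standard state and note a barrier in free energy (harmonic, 1 M) above the reactant at its lowest located minimum at ωB97M-V/def2-TZVP//B3LYP-D3(BJ)/def2-SVP in the gas phase that comes to 38.6 kcal/mol. The treatment of low modes comes next, and I note a barrier in free energy (low modes after Grimme, 1 atm) above the reactant at its lowest located minimum at ωB97M-V/def2-TZVP//B3LYP-D3(BJ)/def2-SVP in the gas phase that comes to 39.3 kcal/mol. The same treatment at the other standard state gives a barrier in free energy (low modes after Grimme, 1 M) above the reactant at its lowest located minimum at ωB97M-V/def2-TZVP//B3LYP-D3(BJ)/def2-SVP in the gas phase that comes to 39.3 kcal/mol.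

Where does my count start? So far I have started from the reactant at its lowest located minimum. The minimum at the reactant end of the path is a starting point of its own, and from there I read a barrier in electronic energy above the minimum at the reactant end of the path at ωB97M-V/def2-TZVP//B3LYP-D3(BJ)/def2-SVP in the gas phase that comes to 42.5 kcal/mol.

Last question: where does the step lead? The path ends with a reaction energy in electronic energy between the minima at the two ends of the path at ωB97M-V/def2-TZVP//B3LYP-D3(BJ)/def2-SVP in the gas phase that comes to 17.7 kcal/mol. The same minima show a reaction energy in electronic energy between the minima at the two ends of the path at B3LYP-D3(BJ)/def2-SVP in the gas phase that comes to 7.6 kcal/mol. The separate molecules show a reaction energy in electronic energy between the separate, relaxed molecules of the two sides at ωB97M-V/def2-TZVP//B3LYP-D3(BJ)/def2-SVP in the gas phase that comes to 21.8 kcal/mol. The blind forecast of 6.0 kcal/mol for the reaction energy in electronic energy between the separate, relaxed molecules of the two sides at ωB97M-V/def2-TZVP//B3LYP-D3(BJ)/def2-SVP in the gas phase came out 15.8 kcal/mol too low.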